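`C/[N:8]=[N+:1](\C)[N-:3]C(=O)C(F)(F)F.COC(=O)[CH:7]=[CH2:4]>>COC(=O)[C@H:7]1[N:8](C)[N:1](C)[N:3](C(=O)C(F)(F)F)[CH2:4]1`

`C/[N:8]=[N+:1](\C)[N-:3]C(=O)C(F)(F)F.C[CH:7]=[CH2:4]>>C[N:8]1[N:1](C)[N:3](C(=O)C(F)(F)F)[CH2:4][C@@H:7]1C`

Each of the two reactions drawn here, read from left to right, is a 1,3-dipolar cycloaddition of an azimine to an alkene.

What stays the same in both reactions is the azimine, a chain of three nitrogens, N8, N1 and N3. N8 carries a methyl group and is drawn double-bonded to N1, which carries a second methyl group and a formal positive charge. N3 carries the formal negative charge and a trifluoroacetyl group. The partner in each reaction is a terminal alkene, with the double bond C7-C4 and a methylene end at C4. Two bonds form in each reaction: N8-C7 joins one end of the nitrogen chain to the substituted alkene carbon, and N3-C4 joins the other end to the methylene carbon. N8-N1 drops to a single bond and C7-C4 drops to a single bond; no bond is drawn as breaking outright, and the formal charges are gone from the products. The one group that is changed is the group on C7: a methoxycarbonyl group in the methoxycarbonyl member, whose alkene is methyl acrylate, and a methyl group in the methyl member, whose alkene is propene. C7 is one of the reacting atoms, so the changed group sits directly on an atom that gains a bond. Each product is a saturated five-membered ring of N8, N1, N3, C4 and C7, with the trifluoroacetyl group on N3 and the changed group on C7, a ring carbon that also bears one hydrogen.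

Either member's barrier starts from the separated molecules; the numbers compared are electronic energies in the gas phase; gaps of 1.0 kcal/mol or less are left uncalled; each structure is the one optimised at B3LYP-D3(BJ)/def2-SVP, whatever the level of its energy. Each member's transition state is the exo one; the endo paths are not compared here. At M06-2X/def2-TZVP, the methoxycarbonyl member has a barrier of 7.8 kcal/mol and the methyl member one of 11.7 kcal/mol: the methoxycarbonyl member has the lower barrier, by 3.9 kcal/mol. The methoxycarbonyl member's barrier stands at 6.5 kcal/mol and the methyl member's at 10.8 kcal/mol at ωB97M-V/def2-TZVP: the methoxycarbonyl member has the lower barrier, by 4.3 kcal/mol. With the change of level the methoxycarbonyl member's barrier moves by -1.3 kcal/mol and the methyl member's by -0.9 kcal/mol; the methyl member's barrier less the methoxycarbonyl member's makes a gap of +3.9 kcal/mol before the change and of +4.3 kcal/mol after, a move of 0.4 kcal/mol. Across 210 counted pairs of 168 reactions in this class, the median size of a barrier's move is 0.5 kcal/mol, that of a gap's move 0.2 kcal/mol; 0.5 kcal/mol or less is the move of eight gaps in ten; taken over the 139 pairs whose gap is called at M06-2X/def2-TZVP: the same order at ωB97M-V/def2-TZVP in 128, the other order in none, too close to call in 11; the class's count takes in this pair too. If a further pair of this class is in question, the gap at M06-2X/def2-TZVP carries over to ωB97M-V/def2-TZVP as it is, within 0.5 kcal/mol in eight cases of ten; the barriers themselves move at least twice as far: 0.5 kcal/mol in the median against 0.2 kcal/mol; none of these numbers says how accurate either level is. With 0.4 kcal/mol, the move of this pair's gap lies within the allowance of 0.5 kcal/mol; the order of the two holds, with the methoxycarbonyl member the lower at M06-2X/def2-TZVP as at ωB97M-V/def2-TZVP.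

How often such an estimate holds was counted on some computed cases of the class; for further cases it may hold less often.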